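Look with me at what sits on and next to the reacting atoms in `C[C:3]1=[CH:6]C[CH:1]=[CH:7]1.FC(F)[CH:5]=[O:9]>>C[C:3]1=[CH:7][C@@H:1]2C[C@H:6]1[O:9][C@@H:5]2C(F)F`. On the left you have a ring of five carbons. C3 carries a methyl group, and its neighbours in the ring are C6 and C7. The diene runs from C6 over C3 and C7 to C1, so the methyl group stands on an inner carbon, right beside the end at C6. C7, the other inner carbon, carries a hydrogen. The two ends, C1 and C6, each carry a hydrogen too, and a methylene carbon links them. In the other molecule, C5 carries a hydrogen and a difluoromethyl group and is double-bonded to O9.

What has to change? Two bonds form, C1-C5 and C6-O9. C5-O9 drops to a single bond, and so do C1-C7 and C3-C6, while C7-C3 rises to a double bond. What do we call this step?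

As drawn, from left to right, this step is a hetero-Diels-Alder reaction of a diene with a heterodienophile.

At the saddle point the reacting atoms form a ring of six atoms, and its shape is endo, with difluoromethyl as the reference group. That saddle point and the minima on both sides were optimised at B3LYP-D3(BJ)/def2-SVP. Every other level you meet here is a single point on those structures.

Now you can ask three things. How high is the barrier? What is the reaction energy? And how far do both numbers differ from level to level?

Before any number, energies are given in electronic energy at B3LYP-D3(BJ)/def2-SVP in the gas phase and a barrier is counted from the separated molecules, unless something else is named. For the climb, the calculation gives an 8.7 kcal/mol barrier above the separated molecules, in electronic energy at B3LYP-D3(BJ)/def2-SVP in the gas phase. For the whole step, from the two molecules to the product, you get a -18.3 kcal/mol reaction energy between the separate, relaxed molecules of the two sides, in electronic energy at B3LYP-D3(BJ)/def2-SVP in the gas phase.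

Next, keep the functional and change the basis set. The single points at B3LYP-D3(BJ)/6-31G(d) yield a 7.6 kcal/mol barrier above the separated molecules, in electronic energy at B3LYP-D3(BJ)/6-31G(d)//B3LYP-D3(BJ)/def2-SVP in the gas phase. The same level puts the step at a -19.1 kcal/mol reaction energy between the separate, relaxed molecules of the two sides, in electronic energy at B3LYP-D3(BJ)/6-31G(d)//B3LYP-D3(BJ)/def2-SVP in the gas phase. How large is the shift? From B3LYP-D3(BJ)/def2-SVP to B3LYP-D3(BJ)/6-31G(d)//B3LYP-D3(BJ)/def2-SVP the barrier, counted from the separated molecules, falls by 1.1 kcal/mol; both barriers are in electronic energy in the gas phase.

The last level changes functional and basis set at once. Its single points yield a 13.0 kcal/mol barrier above the separated molecules, in electronic energy at ωB97M-V/def2-TZVP//B3LYP-D3(BJ)/def2-SVP in the gas phase. For the whole step you now read a -19.8 kcal/mol reaction energy between the separate, relaxed molecules of the two sides, in electronic energy at ωB97M-V/def2-TZVP//B3LYP-D3(BJ)/def2-SVP in the gas phase. And the shift for this barrier? From B3LYP-D3(BJ)/def2-SVP to ωB97M-V/def2-TZVP//B3LYP-D3(BJ)/def2-SVP the barrier, counted from the separated molecules, rises by 4.3 kcal/mol; both barriers are in electronic energy in the gas phase.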